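In `CCOC(=O)[C:2](=[CH2:5])[CH2:4][O:8][S@:6](C)=O>>CCOC(=O)[C:2]([CH2:5][S@@:6](C)(=O)=[O:8])=[CH2:4]` the bond to make is C5-S6 and the bond to break is C4-O8. As drawn, from left to right, this step is a [2,3] rearrangement of an allyl sulfinate to an allyl sulfone. Reactant: one neutral molecule, an ethyl ester whose carbonyl carbon is bonded to C2. C2 is an alkene carbon; it carries the ester group, a double bond to the terminal methylene C5 and a single bond to the methylene C4. C4 bears two hydrogens and O8. O8 links C4 to S6, the sulfinyl sulfur, which carries a methyl group and a second oxygen, drawn double. C5 bears two hydrogens and nothing else besides C2. Worth noting for later: the reacting atoms are C2, C4, O8, S6 and C5, and at the saddle point they form a ring of five atoms. What is new in the product: C5-S6 is the new bond, C5-C2 drops to a single bond, and C2-C4 rises to a double bond, with C4 now the terminal methylene. O8-S6 rises to a double bond, so S6 bears two doubly bound oxygens, the methyl group and C5. Both barriers count from the reactant at its lowest located minimum, at B3LYP-D3(BJ)/def2-SVP in the gas phase, with geometries and harmonic frequencies of that level; in this class one molecule passes through the saddle point. A barrier with zero-point energy is the electronic barrier plus the change in the energy that vibrations retain at absolute zero. This step's barrier is 34.3 kcal/mol in electronic energy and 33.1 kcal/mol with zero-point energy: a correction of -1.2 kcal/mol. Counted over 48 of the class's steps, the correction has a median of -1.1 kcal/mol; the middle four fifths reach from -1.4 kcal/mol to -0.9 kcal/mol; the step told here lies inside that range. Taking 1.1 kcal/mol off the electronic barrier of each of these steps gave the one with zero-point energy to within 0.3 kcal/mol in at least four cases in five: the margin to keep. Applied here the rule yields 33.2 kcal/mol, the calculation 33.1 kcal/mol; that leaves 0.1 kcal/mol, which is inside the margin.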